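A: How far can the median of a class stand in for one of its members? I have a case to try that on.
B: Start with the drawings, then.
A: The reactant is `N/[N:8]=[N+:2](\[O-:3])[CH:9]=O`. N2 carries the formal positive charge and three neighbours: N8, the oxide oxygen O3 and the formyl carbon C9. The product is `N/[N:8]=[N:2]\[O:3][CH:9]=O`.
B: In the product C9 is bonded to O3, and N2 has two neighbours left.
A: Yes. C9-O3 forms and C9-N2 breaks. The formyl group moves from the nitrogen to the oxygen next to it, and the formal charges on N2 and O3 are gone in the drawing of the product.
B: Which atoms take part at the saddle point?
A: C9, N2 and O3, a ring of three atoms. O3 and N2 stay bonded throughout.
B: Now the class. By what does a reaction count as a member, and over how many are the numbers taken?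
A: I will state both in full.
The class is defined by the bonds that form, break and change their bond order (C9-O3 forms, C9-N2 breaks, and O3-N2 and N2-N8 change their bond order), by one reactant molecule and by the RGD1 data set, computed anew at B3LYP-D3(BJ)/def2-SVP; nothing else is shared by rule.
The numbers of the class are counted over the 47 reactions of this class from the RGD1 data set that we have computed anew, each with a path of our own that joins its two ends.
B: Before I hear a barrier I want the convention.
A: For what comes next, the level is ωB97M-V/def2-TZVP//B3LYP-D3(BJ)/def2-SVP in the gas phase and the energies are given in electronic energy, unless something else is named; a barrier is counted from the minimum at the reactant end of the path.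
B: Then how close does such an estimate come, tested inside the set itself?
A: That test yields a mean absolute error of 8.0 kcal/mol for the card's own estimate of the barrier in electronic energy (the median of the other members), each member left out in turn.
B: And the anchor?
A: The set has a median barrier of the class of 27.2 kcal/mol in electronic energy above the minimum at the reactant end of the path. Beside it stands a median reaction energy of the class of -24.0 kcal/mol in electronic energy.
B: That median is not this reaction's barrier. What does the card say for our case once our own reaction is taken out of the count?
A: Here the class card's estimate of 26.9 kcal/mol for the barrier in electronic energy above the minimum at the reactant end of the path at ωB97M-V/def2-TZVP//B3LYP-D3(BJ)/def2-SVP in the gas phase, made without this reaction, came out 1.5 kcal/mol too low.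
B: So the comparison needs the case's own saddle point. What does the path from `N/[N:8]=[N+:2](\[O-:3])[CH:9]=O` give?
A: The calculation finds a barrier of 28.4 kcal/mol in electronic energy above the minimum at the reactant end of the path at ωB97M-V/def2-TZVP//B3LYP-D3(BJ)/def2-SVP in the gas phase. The two ends of that path differ by a reaction energy of -13.8 kcal/mol in electronic energy between the minima at the two ends of the path at ωB97M-V/def2-TZVP//B3LYP-D3(BJ)/def2-SVP in the gas phase.
B: Where on the path does the saddle point lie?
A: On that, the saddle point is early.
B: Now the geometry of the three-atom ring. How wide is the spread in the forming bond over the set?
A: It runs from a 10th-percentile C9-O3 length of 1.65 Å at the transition states of the class to a 90th-percentile C9-O3 length of 2.05 Å.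
B: And the breaking bond?
A: There the set has a median C9-N2 length of 1.59 Å, with a 10th-percentile C9-N2 length of 1.53 Å.
B: What do those give as estimates for our two bonds?
A: For the forming bond, the class card's estimate of 1.71 Å for C9-O3 at the transition state, made without this reaction, came out 0.03 Å too short. For the breaking bond, the class card's estimate of 1.59 Å for C9-N2 at the transition state, made without this reaction, came out 0.05 Å too short.
B: Then the optimised lengths themselves, please.
A: The optimised saddle point has C9-O3 at 1.74 Å and C9-N2 at 1.64 Å at the transition state.
B: Lengths of two different bonds are hard to set against one another. Is there a measure of how far along the two changes are?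
A: Bond orders serve for that; the bond orders are of Wiberg's kind, in the IAO basis, at B3LYP-D3(BJ)/def2-SVP.
B: Which of the two has come further, then?
A: By that measure, at the transition state, C9-O3 and C9-N2 are about equally far along.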